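`N#CC[N:3]=[N+:8]=[N-:9].C[C:7](C)=[CH2:2]`

Two bonds have to form: N3-C7, which joins the substituted nitrogen of the azide to the disubstituted carbon of the alkene, and N9-C2, which joins the terminal nitrogen of the azide to the methylene end of the alkene. In the same step N3-N8 drops to a single bond and C7-C2 drops to a single bond. The link between N8 and N9 is drawn double in the azide and double in the product, so the drawings alone show no change there.

The azide is azidoacetonitrile, `N#CC[N:3]=[N+:8]=[N-:9]`: a chain of three nitrogens, N3, N8 and N9, attached through N3 to a methylene group, which in turn carries a cyano group. As drawn, N8 has a formal positive charge and N9 a formal negative charge. The alkene is isobutene, `C[C:7](C)=[CH2:2]`: C7 bears two methyl groups, and C2 bears two hydrogens.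

No atom leaves either molecule, and the product, `C[C:7]1(C)[CH2:2][N:9]=[N:8][N:3]1CC#N`, contains all the atoms of both. It is a triazoline: a ring of five atoms, three of them nitrogen and two of them carbon, with no formal charges. Reading round the ring gives C7, N3, N8, N9, C2, and back to C7. The same five atoms make up the ring of the transition state.

The two methyl groups stay on C7, now a ring carbon with no hydrogen. The cyanomethyl group stays on N3, and this substituted ring nitrogen stands directly next to the dimethyl-bearing carbon. C2 stays a methylene group, now placed between C7 and N9. N8 and N9 bear no substituent. The cyano group lies outside the ring, one methylene group away from N3, and is drawn the same in the azide and in the product.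

For this reaction's class there is a card, counted over 47 reactions that we computed ourselves; as drawn, each is a 1,3-dipolar cycloaddition of an azide to an alkene, and each has a path that joins its two ends; all of them are computed here along the path that bonds the substituted carbon of the alkene to the substituted nitrogen of the azide, and pair an azide with a 1,1-disubstituted alkene. Energies are electronic energies at ωB97M-V/def2-TZVP//B3LYP-D3(BJ)/def2-SVP in the gas phase; a barrier counts from the separated molecules. The card's barriers have a median of 18.1 kcal/mol; eight of ten lie between 16.1 kcal/mol and 21.1 kcal/mol. Tried on its own members, each left out in turn, the median of the others misses the calculated barrier by 2.1 kcal/mol on the mean; 57% of these estimates lie within two kcal/mol. This reaction's own estimate, made without it, is 18.1 kcal/mol. Its calculated barrier is 18.9 kcal/mol. That lies inside the span of the card's middle eight tenths. The estimate missed by 0.8 kcal/mol, too low; that is smaller than the card's mean error of 2.1 kcal/mol. At the saddle point, for N3-C7 eight of ten of the card's reactions have 2.15 Å to 2.27 Å, the card estimates 2.20 Å, and the calculation gives 2.25 Å; for N9-C2 eight of ten of the card's reactions have 1.99 Å to 2.12 Å, the card estimates 2.06 Å, and the calculation gives 2.11 Å. Judged by how far the bond changes have come, the transition state is early.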